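`C/[N:7]=[C:2](\C)[N:5](O)[C:3](C)=O`

Let us walk through an acyl shift, and start with the bonds. C3-N7 forms, and N5-C3 breaks. That is the whole skeleton of the change: the acetyl carbon C3 leaves one nitrogen and arrives at the other. The reactant is `C/[N:7]=[C:2](\C)[N:5](O)[C:3](C)=O`. Look at what sits where. N5 carries the hydroxyl group and the acetyl group, and it is joined to C2. C2 also bears a methyl group and is drawn with a double bond to N7, which has a methyl group of its own. In the product, `C[N:7]([C:3](C)=O)/[C:2](C)=[N:5]/O`, the acetyl group stands on N7. What happens to the bonds at C2? N5-C2 rises to a double bond, and C2-N7 drops to a single bond. So the double bond moves across C2 while the acetyl group travels the other way.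

Which atoms take part at the saddle point? C3, N5, C2 and N7, and there the reacting atoms form a ring of four atoms. The saddle point and the minima on both sides of it were optimised at B3LYP-D3(BJ)/def2-SVP; each further level is a single point on those geometries.

Now you can ask what a paper rarely tells you. How high is the barrier of this shift, and how much does that number move when the level changes? Does the move go up or down? Before any energy, fix the convention: barriers are counted from the minimum at the reactant end of the path; unless something else is named they are given in electronic energy, in the gas phase, at B3LYP-D3(BJ)/def2-SVP.

Take the shifts before the barriers, and take the levels in the order of their names. We begin by leaving out the dispersion term and keeping everything else: in electronic energy in the gas phase, the change from B3LYP-D3(BJ)/def2-SVP to B3LYP/def2-SVP//B3LYP-D3(BJ)/def2-SVP moves the barrier, counted from the minimum at the reactant end of the path, by 0.2 kcal/mol, which counts as about the same. Next you change both the functional and the basis set. Here the calculation finds that, in electronic energy in the gas phase, the change from B3LYP-D3(BJ)/def2-SVP to M06-2X/def2-TZVP//B3LYP-D3(BJ)/def2-SVP raises the barrier, counted from the minimum at the reactant end of the path, by 1.2 kcal/mol. What about the third of these levels? For that one, in electronic energy in the gas phase, the change from B3LYP-D3(BJ)/def2-SVP to ωB97M-V/def2-TZVP//B3LYP-D3(BJ)/def2-SVP moves the barrier, counted from the minimum at the reactant end of the path, by 0.5 kcal/mol, which counts as about the same.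

With the shifts in hand, you can now take in the barriers themselves, in the same order of levels: with the saddle point and the minima on both sides kept as optimised at B3LYP-D3(BJ)/def2-SVP, the barrier in electronic energy above the minimum at the reactant end of the path in the gas phase comes to 22.7 kcal/mol at B3LYP-D3(BJ)/def2-SVP, 23.0 kcal/mol at B3LYP/def2-SVP, 23.9 kcal/mol at M06-2X/def2-TZVP and 22.2 kcal/mol at ωB97M-V/def2-TZVP.

One question is still open. Where does the product minimum lie relative to the reactant minimum? At the geometry's own level the computed answer is a reaction energy of -15.0 kcal/mol in electronic energy between the minima at the two ends of the path at B3LYP-D3(BJ)/def2-SVP in the gas phase. The single point that leaves out the dispersion term yields a reaction energy of -14.0 kcal/mol in electronic energy between the minima at the two ends of the path at B3LYP/def2-SVP//B3LYP-D3(BJ)/def2-SVP in the gas phase. The next level returns a reaction energy of -16.0 kcal/mol in electronic energy between the minima at the two ends of the path at M06-2X/def2-TZVP//B3LYP-D3(BJ)/def2-SVP in the gas phase. And the final single point comes out with a reaction energy of -16.1 kcal/mol in electronic energy between the minima at the two ends of the path at ωB97M-V/def2-TZVP//B3LYP-D3(BJ)/def2-SVP in the gas phase.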